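Which bonds change in the step `CC(=O)[N-:5][N+:4](C)=[CH2:9].C/[CH:8]=[CH:7]/[N+](=O)[O-]>>CC(=O)[N:5]1[N:4](C)[CH2:9][C@H:7]([N+](=O)[O-])[C@H:8]1C`, and what margin belongs to a further step of its class? On the left, `[CH2:9]=[N+:4](C)[N-:5]C(C)=O` carries an acetyl group on N5, which bears a formal negative charge, and a methyl group on N4, which bears a formal positive charge. N4 is the middle atom, joined by a double bond to the methylene end C9. Its partner `C/[CH:8]=[CH:7]/[N+](=O)[O-]` has a C7-C8 double bond, trans as drawn, with a nitro group on C7 and a methyl group on C8. As drawn, from left to right, this step is a 1,3-dipolar cycloaddition of an azomethine imine to an alkene. On the right stands `CC(=O)[N:5]1[C@H:8](C)[C@@H:7]([N+](=O)[O-])[CH2:9][N:4]1C`, a saturated five-membered ring of two nitrogens and three carbons. Two bonds are new on the product side. The new bond C9-C7 joins the methylene end to the carbon with the nitro group, and the new bond N5-C8 joins the acetylated nitrogen to the carbon with the methyl group. No bond between two atoms is gone: C9-N4 drops to a single bond, and C7-C8 drops to a single bond. In the product, N4 and N5 carry no formal charge. C7 and C8, each bonded to one hydrogen, are stereocentres as drawn. The geometries come from B3LYP-D3(BJ)/def2-SVP and stay the same at both levels; each reaction energy is taken between the separate, relaxed molecules of the two sides; all energies are electronic energies in the gas phase. At B3LYP-D3(BJ)/def2-SVP this step's reaction energy is -46.8 kcal/mol; at ωB97M-V/def2-TZVP it is -48.9 kcal/mol; that is a shift of -2.1 kcal/mol. Over 238 counted steps of this class, the same change of level shifts the reaction energy by -1.9 kcal/mol in the median, by -2.9 kcal/mol to -0.7 kcal/mol in eight of ten; this step, one of those counted, lies inside that span. With a further step of this class in hand, its reaction energy at B3LYP-D3(BJ)/def2-SVP less 1.9 kcal/mol stands for the one at ωB97M-V/def2-TZVP, give or take 1.2 kcal/mol, as far as that span reaches from the median; such a margin covers the move from one level to the other and says nothing of the error left at the second. On this step: -46.8 kcal/mol less 1.9 kcal/mol gives -48.7 kcal/mol; the value computed at ωB97M-V/def2-TZVP is -48.9 kcal/mol; the two values lie 0.2 kcal/mol apart, inside the margin.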